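`Br/[CH:1]=[CH:3]/[CH2:9][N:7]=[N+:2]=[N-:6]`

The bond to be made is N6-C1 and the bond to be broken is N7-C9, in this reaction as drawn: `Br/[CH:1]=[CH:3]/[CH2:9][N:7]=[N+:2]=[N-:6]>>Br[C@@H:1]([N:6]=[N+:2]=[N-:7])[CH:3]=[CH2:9]`. As drawn, from left to right, this step is a [3,3]-sigmatropic shift of an allylic azide (Winstein rearrangement).

The reactant, `[N-:6]=[N+:2]=[N:7][CH2:9]/[CH:3]=[CH:1]/Br`, is built on a chain of three carbons. C1 carries a bromine and one hydrogen and is joined by a double bond to C3, which carries one hydrogen. C3 is joined by a single bond to C9, a methylene carbon. The bromine on C1 and the carbon C9 on C3 are drawn trans across that double bond. C9 bears the azide group through N7. The azide is an unbranched run of three nitrogens: N7 on carbon, N2 in the middle with a formal positive charge, and N6 at the free end with a formal negative charge. It is drawn with two double bonds, in the reactant and in the product alike. Counting from C1 through C3, C9, N7 and N2 to N6 gives a chain of six atoms, and the bond to be made joins the two ends of that chain.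

N7-C9 breaks and N6-C1 forms. C9-C3 rises to a double bond, and C3-C1 drops to a single bond. The bromine stays on C1 throughout. In the product, `[CH2:9]=[CH:3][C@@H:1](Br)[N:6]=[N+:2]=[N-:7]`, C1 is a stereocentre bearing bromine, hydrogen, the azide group through N6, and a new vinyl group made of C3 and C9, while N7 is the free end of the azide and carries the formal negative charge.

Barriers from the reactant at its lowest located minimum, in electronic energy, in the gas phase, on geometries optimised at B3LYP-D3(BJ)/def2-SVP. -2.4 kcal/mol: by so much this step's barrier moves from B3LYP/def2-SVP, 30.0 kcal/mol, to B3LYP-D3(BJ)/def2-SVP, 27.6 kcal/mol. Over 46 steps of the class, computed alike, that change has a median of -2.7 kcal/mol; its middle eight tenths run from -2.9 kcal/mol to -2.3 kcal/mol: this step lies inside that span. In eight of ten or more of these steps the class's median, added to the barrier at B3LYP/def2-SVP, gave the barrier at B3LYP-D3(BJ)/def2-SVP to within 0.4 kcal/mol: on a next step of the class computed alike allow for that much. For this step the sum is 27.3 kcal/mol and the barrier at B3LYP-D3(BJ)/def2-SVP 27.6 kcal/mol: 0.3 kcal/mol apart, within the allowance; with nothing added the two barriers lie 2.4 kcal/mol apart; this step is one of the 46 steps counted.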